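`c1cc([C:7](=[O:5])[CH2:6][SiH3:3])co1`

Start with what hangs on the reacting atoms. C7 is a ketone carbon: it carries O5 as its carbonyl oxygen, a furan ring on one side and the methylene carbon C6 on the other. C6 holds the silyl group through Si3, and Si3 carries three hydrogens and nothing else. So silicon sits on the carbon next to the carbonyl carbon, and O5 sits on that carbonyl carbon.

The change as drawn is this: `c1cc([C:7](=[O:5])[CH2:6][SiH3:3])co1>>c1cc([C:7]([O:5][SiH3:3])=[CH2:6])co1`. As drawn, from left to right, this step is a 1,3-shift of a silyl group from carbon to oxygen. Si3-O5 forms and Si3-C6 breaks. C7-O5 drops to a single bond and C6-C7 rises to a double bond. The furan ring is drawn alike on both sides.

The forecaster reasoned that silicon would tolerate extra neighbours around it. It reasoned that the lone pair on O5 could then begin to bind Si3 before Si3-C6 had weakened much. The forecaster concluded that Si3-O5 would run ahead of Si3-C6 along the path. The forecaster judged that the whole motion would stay one concerted event with one transition state and no intermediate, since a free silyl cation or carbanion would cost too much. The forecaster expected the barrier to come from a cyclic arrangement in which Si3 would be bound to both C6 and O5. The forecaster judged that the transition state would be central, with both of those bonds partly made.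

For the walk along the path, unless the sentence names something else, read every energy as electronic energy at B3LYP-D3(BJ)/def2-SVP in the gas phase and every barrier as measured from the minimum at the reactant end of the path. By bond order is meant the Wiberg bond order in the IAO basis, by charge the IAO charge.

Along Si3-O5 and Si3-C6, at 26% of the stretch of the path in which the bonds change, the electronic energy at B3LYP-D3(BJ)/def2-SVP in the gas phase is 14.8 kcal/mol above the minimum at the reactant end of the path, with Si3-O5 at 2.25 Å (bond order 0.15), Si3-C6 at 1.97 Å (0.82).

Where does the transition state lie? The transition state lies at 62% of the stretch of the path in which the bonds change. The blind forecast that the transition state would be central holds: early or late is judged here by the bond orders: on average the two forming and breaking bonds have come 55% of their way at the transition state (early under 40%, late over 60%), which makes it central; the place on the way, in per cent of the stretch, is a second measure.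

Do the two bonds on Si3 change together or one after the other? Si3-O5 is half changed at 58% of the stretch of the path in which the bonds change, and Si3-C6 is half changed at 60% of that stretch. The blind forecast that Si3-O5 would change before Si3-C6 along the path stays open: the calculation does not settle it. As for the shape of the path, the forecast that the path would run in one stage holds: the path runs in one stage.

How high is the top of the path? The calculation gives a 26.1 kcal/mol barrier above the minimum at the reactant end of the path, in electronic energy at ωB97M-V/def2-TZVP//B3LYP-D3(BJ)/def2-SVP in the gas phase. Beside it stands a 30.1 kcal/mol barrier above the minimum at the reactant end of the path, in electronic energy at B3LYP-D3(BJ)/def2-SVP in the gas phase. The blind forecast of 30.0 kcal/mol for the barrier in electronic energy above the minimum at the reactant end of the path at B3LYP-D3(BJ)/def2-SVP in the gas phase proved 0.1 kcal/mol too low, which counts as a hit.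

Then, for Si3-O5 and Si3-C6, at 97% of the stretch of the path in which the bonds change, the electronic energy at B3LYP-D3(BJ)/def2-SVP in the gas phase is 10.1 kcal/mol above the minimum at the reactant end of the path, with Si3-O5 at 1.74 Å (bond order 0.73), Si3-C6 at 2.64 Å (0.05). At 97% of that stretch the path is not yet at its end: the energy there lies 15.1 kcal/mol above the minimum at the product end of the path. The step comes out with a reaction energy of -5.0 kcal/mol between the minima at the two ends of the path, in electronic energy at B3LYP-D3(BJ)/def2-SVP in the gas phase.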